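`CO[c:4]1oc(=O)[cH:8][cH:7][cH:6]1.CS[C:2]#[CH:9]>>CO[C@@:4]12OC(=O)[C@@H:8]([CH:7]=[CH:6]1)[CH:9]=[C:2]2SC`

`O=c1o[c:4](C(F)(F)F)[cH:6][cH:7][cH:8]1.CS[C:2]#[CH:9]>>CS[C:2]1=[CH:9][C@@H:8]2C(=O)O[C@@:4]1(C(F)(F)F)[CH:6]=[CH:7]2`

The pair shown is made of two reactions of a single class: each time, from left to right as drawn, a Diels-Alder reaction of a 2-pyrone with an alkyne.

The single change sits on C4: the methoxy member carries a methoxy group there, the trifluoromethyl member a trifluoromethyl group. The left-hand side of each reaction holds two molecules. One is the pyrone ring, built from C4, the ring oxygen, the carbonyl carbon, C8, C7 and C6. The other is the alkyne, with a methylthio group on C2 and a hydrogen on C9. The right-hand side holds one bicyclic molecule. Two bonds form, C8-C9 and C4-C2, and no bond breaks as drawn. C8 and C4 are now bridgeheads, linked by three bridges: C9 and C2; C7 and C6; and the ring oxygen with the carbonyl carbon, which make up a lactone. In the former pyrone ring, C6-C4 drops to a single bond, C8-C7 drops to a single bond, and C7-C6 rises to a double bond. C9-C2 drops from a triple bond to a double bond. The changed group sits directly on an atom whose bonds change, on both sides of both reactions. On the left, its carbon C4 is a ring atom next to the ring oxygen. On the right, C4 is the bridgehead that holds the new bond C4-C2.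

The four numbers rest on the structures optimised at B3LYP-D3(BJ)/def2-SVP; either member's reaction energy is a difference between the separate, relaxed molecules of the two sides: right-hand side less left-hand side; neither the kind of energy nor the medium changes: each number is an electronic reaction energy in the gas phase; reaction energies are ranked with their signs, the more negative being the lower, and not ranked at 1.0 kcal/mol or less apart.

At M06-2X/def2-TZVP the methoxy member shows a reaction energy of -31.9 kcal/mol, the trifluoromethyl member one of -36.8 kcal/mol; the trifluoromethyl member's reaction energy is the lower of the two, by 4.9 kcal/mol.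

The methoxy member has a reaction energy of -36.6 kcal/mol at ωB97M-V/def2-TZVP, the trifluoromethyl member one of -41.0 kcal/mol; the difference comes to 4.4 kcal/mol, and the lower value belongs to the trifluoromethyl member.

Subtracting the methoxy member's reaction energy from the trifluoromethyl member's gives the energy of a formal exchange: the trifluoromethyl member's reaction forwards, the methoxy member's backwards.

Between M06-2X/def2-TZVP and ωB97M-V/def2-TZVP the shifts in reaction energy are -4.7 kcal/mol for the methoxy member, -4.2 kcal/mol for the trifluoromethyl member; the difference reads -4.9 kcal/mol at M06-2X/def2-TZVP and -4.4 kcal/mol at ωB97M-V/def2-TZVP and so changes by 0.5 kcal/mol.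

For this class the count runs over 550 pairs, which draw on 320 reactions: one reaction energy shifts by 4.8 kcal/mol and a pair's difference by 0.5 kcal/mol (median sizes); in eight pairs out of ten the difference changes by 0.8 kcal/mol at most; of 435 pairs with a lower member at M06-2X/def2-TZVP, that member is still the lower at ωB97M-V/def2-TZVP in 402, the other one in none, and the call is too close in 33; this pair was itself counted for the class.

Given a further pair from this class, the difference at M06-2X/def2-TZVP is kept as the estimate at ωB97M-V/def2-TZVP, with 0.8 kcal/mol either way covering eight cases out of ten; the lower member stays the lower in 402 of 435 pairs that can be ranked; single reaction energies are shifted at least twice as much, 4.8 kcal/mol against 0.5 kcal/mol in the median; the 0.8 kcal/mol reflects how the differences scatter, not how accurate either level is.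

In this pair the difference changes by 0.5 kcal/mol, within the rule's 0.8 kcal/mol; the trifluoromethyl member stays the lower member, at M06-2X/def2-TZVP and at ωB97M-V/def2-TZVP.

How often such an estimate holds was counted on some computed cases of the class; for further cases it may hold less often.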